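Student: the same diene and the same nitroalkene can join in four ways; how do the four barriers compare?

Tutor: Begin with what the drawings show. The diene is `C[Si](C)(C)[C:9]([CH:2]=[CH2:6])=[CH2:1]`. Its trimethylsilyl group sits on C9, an inner carbon of the four-carbon chain, and C9 is bonded to the methylene end C1. The other methylene end, C6, hangs on C2, which bears only a hydrogen. The partner is `O=[N+]([O-])[CH:8]=[CH2:7]`: the nitro group sits on C8, and C7 is a plain methylene carbon.

The fork lies in which end meets which. In the two meta paths C6-C7 forms and C1-C8 forms, giving `C[Si](C)(C)[C:9]1=[CH:2][CH2:6][CH2:7][C@@H:8]([N+](=O)[O-])[CH2:1]1`, where the nitro-bearing carbon stands one ring atom away from C9. In the two para paths C6-C8 forms and C1-C7 forms, which gives `C[Si](C)(C)[C:9]1=[CH:2][CH2:6][C@@H:8]([N+](=O)[O-])[CH2:7][CH2:1]1` by the exo approach and `C[Si](C)(C)[C:9]1=[CH:2][CH2:6][C@H:8]([N+](=O)[O-])[CH2:7][CH2:1]1` by the endo approach. These drawings are mirror images, and the hand shown is arbitrary: each approach gives both enantiomers. In every path C2-C9 rises to a double bond, while C6-C2, C9-C1 and the bond between C7 and C8 each drop to a single bond. Each pairing has an endo and an exo version, and at each transition state the reacting atoms make a ring of six.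

What would one expect from the structures alone? The forecaster reasoned that the silyl group should make the neighbouring end C1 the more nucleophilic terminus of the diene. It reasoned that C7 should be the most electrophilic carbon of the nitroalkene, so the para pairing of C1 with C7 was expected to bring the lower barriers. The forecaster thought that the meta pairing would push the nitro group and the silyl group against each other. For the para pairing it expected the endo approach to gain a stabilizing contact without penalty, with exo para expected a little above it. For the meta pairing the forecaster argued that the endo approach would drive the nitro group toward C9, so exo meta should lie below endo meta.

Before any energy, the convention: what follows is electronic energy at ωB97M-V/def2-TZVP on geometries from B3LYP-D3(BJ)/def2-SVP in the gas phase wherever nothing else is named, with each barrier counted from the separated molecules. Now the ranking: the blind forecast that the barriers would rise in the order the endo para path, the exo para path, the exo meta path and the endo meta path does not hold: in rising order of the barrier in electronic energy above the separated molecules at ωB97M-V/def2-TZVP//B3LYP-D3(BJ)/def2-SVP in the gas phase: the endo para path, 11.6 kcal/mol, and the endo meta path, 11.7 kcal/mol, about the same; the exo meta path, 14.1 kcal/mol, and the exo para path, 14.3 kcal/mol, about the same.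

Next, how far the bonds have come at each saddle point. A word on the measures: the bond orders are of Wiberg's kind, in the IAO basis and the charges are IAO charges, at B3LYP-D3(BJ)/def2-SVP. In the calculation the transition state is early in all four paths. For endo meta, on average the two forming bonds stand at 32% of their change in bond order at the transition state of the endo meta path, and at the transition state of the endo meta path, C1-C8 is less advanced than C6-C7. That structure has a synchronicity of 0.73 at the transition state of the endo meta path. For endo para, on average the two forming bonds stand at 32% of their change in bond order at the transition state of the endo para path, and at the transition state of the endo para path, C1-C7 is further along than C6-C8; it shows a synchronicity of 0.68 at the transition state of the endo para path. For exo para, C1-C7 is further along than C6-C8 at the transition state of the exo para path, with a synchronicity of 0.74 at the transition state of the exo para path. The exo meta saddle point comes with a synchronicity of 0.78 at the transition state of the exo meta path.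

Then the product side: in rising order of the reaction energy in electronic energy between the separate, relaxed molecules of the two sides at ωB97M-V/def2-TZVP//B3LYP-D3(BJ)/def2-SVP in the gas phase: the endo meta path, -53.2 kcal/mol, and the exo meta path, -53.2 kcal/mol, and the exo para path, -53.0 kcal/mol, and the endo para path, -52.4 kcal/mol, about the same. Since enantiomers have the same energy, the gap between the para products can only come from the conformers computed.

Back to the two endo paths. Side by side, the barrier in electronic energy above the separated molecules at ωB97M-V/def2-TZVP//B3LYP-D3(BJ)/def2-SVP in the gas phase of the endo meta path and that of the endo para path lie 0.1 kcal/mol apart, which counts as about the same. As the computed barriers stand, the endo para path and the endo meta path lie too close to name a winner.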